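Let us look at what is drawn. The reactant `O[CH2:5][NH:4][CH2:3][OH:1]` is a short chain with N4 in the middle. N4 carries one hydrogen and two methylene carbons, C3 and C5, and each of these carbons carries a hydroxyl group. The hydroxyl oxygen on C3 is O1; the hydroxyl group on C5 has no label and appears unchanged on both sides. In the product `O[CH2:5][CH2:3][NH:4][OH:1]` the two carbons are bonded to each other, and N4 sits between C3 and O1.

So four bonds have to change. C3-C5 forms and N4-O1 forms. C5-N4 breaks and C3-O1 breaks. The bond between C3 and N4 is drawn on both sides. The four reacting atoms C3, C5, N4 and O1 make up a ring of four at the saddle point.

What would we say from the drawing alone? A forecaster who saw only the structures reasoned that an exchange around so small a ring would be very costly. It argued that C3 would have to bind O1 and C5 at once, and that the orbitals could not all overlap well. It thought that nothing on the skeleton would ease this. The spare hydroxyl group on C5 was expected to give only weak support by lone pair donation. The forecaster judged that the lone pair on N4 would help the bond at C3 to lengthen, but it reasoned that a nitrogen taking on an oxygen would be a less willing helper. It also expected the new nitrogen-oxygen bond to be weak, so it expected little driving force for the step. On geometry, the forecaster pictured a considerably stretched C5-N4 next to a still long C3-C5. It reasoned that a carbon-carbon contact of that length would hold little bond order, whereas a carbon-nitrogen bond so stretched would have lost much of its own.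

Now the picture at the saddle point. Around the ring the calculation gives 2.11 Å for C3-C5 and 2.11 Å for N4-O1 and 2.13 Å for C5-N4 and 2.14 Å for C3-O1 at the transition state. On the forming carbon-carbon bond: the forecast of 2.05 Å for C3-C5 came out 0.06 Å too short, which counts as a hit. On the breaking carbon-nitrogen bond: the forecast of 1.95 Å for C5-N4 came out 0.18 Å too short.

How far has each bond come? We need a convention here: charges are IAO charges and bond orders are Wiberg bond orders in the IAO basis, at B3LYP-D3(BJ)/def2-SVP on the data set's geometries. For the two forming bonds, C3-C5 has made 33% of its change in bond order at the transition state, and N4-O1 has made 34% of its change in bond order. For the two breaking bonds, C5-N4 has made 73% of its change in bond order, and C3-O1 has made 75% of its change in bond order. On the pair that was asked about: the blind forecast that C5-N4 would be further along than C3-C5 at the transition state holds: at the transition state, C5-N4 is further along than C3-C5. Over the whole ring, on average the four forming and breaking bonds stand at 54% of their change in bond order at the transition state, and the transition state is central.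

Where does the charge sit in this ring? The calculation gives a charge of -0.73 e on O1 at the transition state and a charge of 0.00 e on C3.

How high is the barrier? One line on the energies: unless something else is named, an energy here is an electronic energy at B3LYP-D3/TZVP in the gas phase, and a barrier is counted from the reactant as the data set optimised it on its own. The RGD1 data set reports no path followed from this saddle point at a DFT level; it assigned the saddle point to this reaction with a trained classifier; the energies, at B3LYP-D3/TZVP, are the set's own, and the bond orders and charges are ours, at B3LYP-D3(BJ)/def2-SVP on the set's geometries. For the forward direction the calculation gives a barrier in electronic energy at B3LYP-D3/TZVP in the gas phase (above the reactant as the data set optimised it on its own) that comes to 107.1 kcal/mol. On that height: the blind forecast of 75.0 kcal/mol for the barrier in electronic energy at B3LYP-D3/TZVP in the gas phase (above the reactant as the data set optimised it on its own) came out 32.1 kcal/mol too low. For the two sides set against each other, the calculation gives a reaction energy in electronic energy at B3LYP-D3/TZVP in the gas phase (between the molecules of the two sides, each as the data set optimised it on its own) that comes to 28.4 kcal/mol. For the way back the calculation gives a reverse barrier of 78.7 kcal/mol in electronic energy at B3LYP-D3/TZVP in the gas phase (above the product as the data set optimised it on its own).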